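In `C=C/[CH:5]=[N+:9](/C)[O-:8].CN(C)[C:1]#[N:6]>>C=C[C@H:5]1[N:9](C)[O:8][C:1](N(C)C)=[N:6]1`, a vinyl group and a hydrogen sit on C5, a methyl group sits on N9, and a dimethylamino group sits on C1.

As drawn, from left to right, this step is a 1,3-dipolar cycloaddition of a nitrone to a nitrile.

What does the nitrone bring to the step? Its three reacting atoms stand in a row: C5 is joined to N9 by a double bond, and N9 is joined to O8 by a single bond. N9 carries a formal positive charge and O8 a formal negative charge. The carbon-carbon double bond of the vinyl group carries no label and is drawn unchanged on both sides of the arrow.

What does the nitrile bring? Its two reacting atoms are C1 and N6, joined by a triple bond. N6 is the terminal atom and bears no group. C1 is joined to the nitrogen of the dimethylamino group, and that nitrogen carries no label.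

Which bonds are new? Two bonds form. C5-N6 joins the carbon end of the nitrone to the nitrogen of the nitrile, and O8-C1 joins the oxygen of the nitrone to the carbon of the nitrile.

Which drawn bonds change their order? C5-N9 drops to a single bond. N6-C1 drops to a double bond. No bond is drawn as breaking, and the two molecules end up as one.

What is new in the product? A ring closes through C5, N9, O8, C1 and N6, and it carries a carbon-nitrogen double bond between C1 and N6. C5 now bears four different neighbours and is drawn as a stereocentre, and the formal charges are gone.

Both barriers count from the separated molecules, at B3LYP-D3(BJ)/def2-SVP in the gas phase, with geometries and harmonic frequencies of that level; in this class two molecules meet at the saddle point. Zero-point energy is what a molecule's vibrations keep at absolute zero; a barrier takes in its change from starting point to saddle point. In electronic energy 10.0 kcal/mol, with zero-point energy 11.3 kcal/mol: this reaction's correction comes to +1.3 kcal/mol. Four in five of 49 counted reactions of the class show a correction from +1.1 kcal/mol to +1.7 kcal/mol, median +1.5 kcal/mol. A margin of 0.4 kcal/mol around the electronic barrier plus 1.5 kcal/mol took in at least four in five of these reactions: keep it for a further reaction. This reaction's own sum, 11.5 kcal/mol, misses the computed 11.3 kcal/mol by 0.2 kcal/mol: inside the margin.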